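Question: how high is the barrier of the step below, given that one saddle point can be quoted as several correct numbers?

On the left of `Fc1ccc([C:9](=[O:8])[SiH3:4])cc1>>Fc1ccc([C:9][O:8][SiH3:4])cc1`, C9 carries O8 through a double bond, Si4 of the silyl group through a single bond, and a benzene ring with fluorine opposite C9. On the right, Si4 sits on O8, and C9 keeps two bonds, one to O8 and one to the ring. One bond forms and one breaks: Si4-O8 forms, Si4-C9 breaks, and C9-O8 drops to a single bond. The ring and its fluorine stay as drawn on both sides.

As drawn, from left to right, this step is a 1,2-shift of silicon from carbon to oxygen in an acylsilane.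

Three questions are open. How high is the saddle point above the reactant? How far does that number move from one kind of energy to the next? And how far does it move when the level of theory changes on fixed geometries?

What follows is electronic energy at ωB97M-V/def2-TZVP on geometries from B3LYP-D3(BJ)/def2-SVP in the gas phase wherever nothing else is named, with each barrier counted from the reactant at its lowest located minimum. The calculation finds a barrier in electronic energy above the reactant at its lowest located minimum at ωB97M-V/def2-TZVP//B3LYP-D3(BJ)/def2-SVP in the gas phase that comes to 27.9 kcal/mol.

Now the kinds of energy, starting from this bare electronic value. Zero-point energy comes first, and the computed result is a barrier in electronic energy with zero-point energy above the reactant at its lowest located minimum at ωB97M-V/def2-TZVP//B3LYP-D3(BJ)/def2-SVP in the gas phase that comes to 27.6 kcal/mol.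

The enthalpy of activation is the heat taken up at constant pressure in bringing a mole of reactant to the saddle point. For this step the calculation has a barrier in enthalpy above the reactant at its lowest located minimum at ωB97M-V/def2-TZVP//B3LYP-D3(BJ)/def2-SVP in the gas phase that comes to 27.1 kcal/mol.

Free energy is the next kind, and the harmonic treatment brings a barrier in free energy (harmonic, 1 atm) above the reactant at its lowest located minimum at ωB97M-V/def2-TZVP//B3LYP-D3(BJ)/def2-SVP in the gas phase that comes to 28.4 kcal/mol. The other standard state gives a barrier in free energy (harmonic, 1 M) above the reactant at its lowest located minimum at ωB97M-V/def2-TZVP//B3LYP-D3(BJ)/def2-SVP in the gas phase that comes to 28.4 kcal/mol. Treating the low modes separately yields a barrier in free energy (low modes after Grimme, 1 atm) above the reactant at its lowest located minimum at ωB97M-V/def2-TZVP//B3LYP-D3(BJ)/def2-SVP in the gas phase that comes to 28.1 kcal/mol. With the standard state changed once again, the answer is a barrier in free energy (low modes after Grimme, 1 M) above the reactant at its lowest located minimum at ωB97M-V/def2-TZVP//B3LYP-D3(BJ)/def2-SVP in the gas phase that comes to 28.1 kcal/mol.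

What does the level of theory do to the electronic barrier? On the geometries optimised at B3LYP-D3(BJ)/def2-SVP, the saddle point's and those of the minima on both sides, the barrier in electronic energy above the reactant at its lowest located minimum in the gas phase comes to 34.6 kcal/mol at B3LYP-D3(BJ)/def2-SVP, 31.1 kcal/mol at B3LYP-D3(BJ)/def2-TZVP, 28.1 kcal/mol at M06-2X/def2-TZVP, 30.4 kcal/mol at PBE0-D3(BJ)/def2-TZVP and 27.9 kcal/mol at ωB97M-V/def2-TZVP.

Three comparisons start from the level of the geometries. The first keeps the functional and changes the basis set: set against B3LYP-D3(BJ)/def2-SVP, B3LYP-D3(BJ)/def2-TZVP//B3LYP-D3(BJ)/def2-SVP lowers the barrier, counted from the reactant at its lowest located minimum, by 3.5 kcal/mol, both in electronic energy in the gas phase. The second changes both: set against B3LYP-D3(BJ)/def2-SVP, M06-2X/def2-TZVP//B3LYP-D3(BJ)/def2-SVP lowers the barrier, counted from the reactant at its lowest located minimum, by 6.5 kcal/mol, both in electronic energy in the gas phase. The third also changes both: set against B3LYP-D3(BJ)/def2-SVP, PBE0-D3(BJ)/def2-TZVP//B3LYP-D3(BJ)/def2-SVP lowers the barrier, counted from the reactant at its lowest located minimum, by 4.2 kcal/mol, both in electronic energy in the gas phase.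

Where does the step lead? The step has a reaction energy of 32.2 kcal/mol in electronic energy between the minima at the two ends of the path at B3LYP-D3(BJ)/def2-SVP in the gas phase. It also has a reaction energy of 25.6 kcal/mol in electronic energy between the minima at the two ends of the path at ωB97M-V/def2-TZVP//B3LYP-D3(BJ)/def2-SVP in the gas phase.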